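The drawing on the desk is `CS[C:8](=[S:6])[O:7][C@H:4](CCOC(C)=O)[CH3:3]>>CS[C:8]([SH:6])=[O:7].CC(=O)OCC[CH:4]=[CH2:3]`.

At first sight the forecaster pictured S6 reaching back across a ring of six atoms to pluck H3 from the methyl carbon C3. The forecaster pictured C4-O7 stretching and breaking in the same move. It reasoned that the electrons left at C3 and C4 would make the new double bond, and that the thiocarbonyl would become a carbonyl as the hydrogen landed on sulfur.

The height of the barrier was the next question. The forecaster reasoned that H3 would come off a methyl group, a primary position with nothing to ease the partial charge or radical character at C3. The forecaster judged this the less favourable direction of abstraction. It concluded that the barrier should lie above the middle of the range for such eliminations.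

The look of the transition state came after that. The forecaster argued that a large and soft sulfur could take up the hydrogen over a long distance. It reasoned that C4-O7 should be well on toward cleavage at the saddle point, and that H3 should have moved only partway. The forecaster expected C4-O7 to be strongly stretched and H3-C3 only modestly lengthened. One bond far on and the other midway should give a transition state best called central.

The step drawn here, read from left to right, is a Chugaev elimination.

Back to the drawing. C4 carries C3 as a methyl group, a two-carbon chain ending in an ester group, and O7. O7 links C4 to C8, and C8 carries S6 as a double-bonded sulfur along with a methylthio group. The six reacting atoms run C3, H3, S6, C8, O7, C4 and back to C3. The two products are `CSC(=O)S` and the alkene `C=CCCOC(C)=O`.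

Now for the energy of the move. For everything that comes next, barriers are counted from the minimum at the reactant end of the path; unless something else is named they are given in electronic energy, in the gas phase, at PBE0-D3(BJ)/def2-SVP//B3LYP-D3(BJ)/def2-SVP. How high is the pass? The calculation gives a barrier of 37.2 kcal/mol in electronic energy above the minimum at the reactant end of the path at PBE0-D3(BJ)/def2-SVP//B3LYP-D3(BJ)/def2-SVP in the gas phase. The blind forecast of 35.0 kcal/mol for the barrier in electronic energy above the minimum at the reactant end of the path at PBE0-D3(BJ)/def2-SVP//B3LYP-D3(BJ)/def2-SVP in the gas phase lies 2.2 kcal/mol under the calculated value. For the whole step, the computed energy is a reaction energy in electronic energy between the minima at the two ends of the path at PBE0-D3(BJ)/def2-SVP//B3LYP-D3(BJ)/def2-SVP in the gas phase that comes to 10.7 kcal/mol.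

Next comes the geometry at the saddle point, beginning at the methyl group. The reactant has H3-C3 measuring 1.10 Å at the reactant end of the path, and the optimised saddle point has H3-C3 measuring 1.24 Å at the transition state. The forecast of 1.38 Å for H3-C3 is 0.14 Å longer than the calculated value. On the oxygen side of the ring, the reactant has C4-O7 measuring 1.46 Å at the reactant end of the path, and the saddle point has C4-O7 measuring 2.15 Å at the transition state. The forecast of 2.10 Å for C4-O7 is 0.05 Å shorter than the calculated value and counts as a hit. What of the hydrogen's new partner? The calculation has H3-S6 measuring 1.84 Å, and the finished thiol group has H3-S6 measuring 1.36 Å at the product end of the path.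

To see how far each bond has come, by bond order is meant the Wiberg bond order in the IAO basis, by charge the IAO charge, at B3LYP-D3(BJ)/def2-SVP. Around the travelling hydrogen the saddle point has an H3-S6 bond order of 0.31 at the transition state and an H3-C3 bond order of 0.59. On the oxygen side it has a C4-O7 bond order of 0.25. The bond order of C4-O7 at the transition state, 0.25, is smaller than that of H3-C3, 0.59. The remaining ring bonds come in with a C3-C4 bond order of 1.33 at the transition state, an O7-C8 bond order of 1.53 and a C8-S6 bond order of 1.27.

Where does the charge sit? O7 carries -0.31 e on O7 at the reactant end of the path and -0.45 e on O7 at the transition state, and S6 carries -0.21 e on S6 at the reactant end of the path and -0.22 e on S6 at the transition state.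

Progress along each bond gives the clearest view of the saddle point. C4-O7 stands at 71% of its change in bond order, while H3-C3 stands at 38% of its change in bond order. H3-S6 stands at 32% of its change in bond order, and on average the three forming and breaking bonds stand at 47% of their change in bond order. As to the sequence, along the path C4-O7 changes before H3-C3, and along the path H3-C3 and H3-S6 change together. The path has a single stage. The blind forecast that the transition state would be central holds: the saddle point is central.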